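Question: for the step `C/[CH:5]=[CH:2]\[OH:4].[NH:7]=[CH2:8]>>C[CH:5]([NH:7][CH3:8])[CH:2]=[O:4]`, how high is the barrier at each of the levels applied to it?

Answer. Start with the groups as drawn. In `C/[CH:5]=[CH:2]\[OH:4]` the carbon C5 bears a methyl group and is doubly bonded to C2, which carries the hydroxyl group with O4 and H4. The partner `[NH:7]=[CH2:8]` is a bare imine: N7 carries one hydrogen, C8 two. In the product `C[CH:5]([NH:7][CH3:8])[CH:2]=[O:4]` the nitrogen sits on C5, C8 has become a methyl group, and C2 with O4 is an aldehyde.

From this the changes can be read off. C5-N7 forms and C8-H4 forms, while O4-H4 breaks. C2-O4 rises to a double bond. C5-C2 drops to a single bond, and C8-N7 drops to a single bond. At the saddle point the reacting atoms C5, C2, O4, H4, C8 and N7 form a ring of six atoms.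

The structures of the saddle point and of the minima on both sides were optimised at B3LYP-D3(BJ)/def2-SVP; every other level is a single point on these structures. The open questions are these. How high is the barrier at the level of the geometry? What do the other two levels make of it, and by how much does each differ?

The convention comes before any energy: barriers are counted from the separated molecules; unless something else is named they are given in electronic energy, in the gas phase, at B3LYP-D3(BJ)/def2-SVP. For the saddle point the calculation finds a 29.8 kcal/mol barrier in electronic energy above the separated molecules at B3LYP-D3(BJ)/def2-SVP in the gas phase.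

Next comes the level whose name differs by the dispersion term alone, which yields a 35.0 kcal/mol barrier in electronic energy above the separated molecules at B3LYP/def2-SVP//B3LYP-D3(BJ)/def2-SVP in the gas phase. As for the shift, in electronic energy in the gas phase, the change from B3LYP-D3(BJ)/def2-SVP to B3LYP/def2-SVP//B3LYP-D3(BJ)/def2-SVP raises the barrier, counted from the separated molecules, by 5.1 kcal/mol.

The remaining level has another functional and another basis set, and its single points give a 39.3 kcal/mol barrier in electronic energy above the separated molecules at M06-2X/def2-TZVP//B3LYP-D3(BJ)/def2-SVP in the gas phase. Against the geometry's own level, in electronic energy in the gas phase, the change from B3LYP-D3(BJ)/def2-SVP to M06-2X/def2-TZVP//B3LYP-D3(BJ)/def2-SVP raises the barrier, counted from the separated molecules, by 9.5 kcal/mol.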